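A fused pair of rings, one five-membered and one six-membered, shares an edge between a bridgehead nitrogen and a bridgehead carbon, and a benzene ring hangs from the five-membered ring by a single bond: `n12c(ccc(Br)c2)[n:3][c:5](-[c:6]2[c:2]([F:7])c(F)c(F)c[cH:8]2)[c:1]1N[CH:4](C)C`. The six-membered ring of the fused pair carries a bromine. The benzene ring carries fluorines on neighbouring carbons, and its remaining positions hold hydrogens. In the five-membered ring, C5 stands between C1 and N3, with C1 bonded to the bridgehead nitrogen and N3 bonded to the bridgehead carbon. C1 bears an amino group whose nitrogen holds an isopropyl group, and H4 sits on the central carbon of that isopropyl group. No bond forms or breaks here, and start and end carry the same drawing. The single bond C5-C6 is the moving part.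

The motion is the passage of two linked aromatic rings through one plane. This discussion follows that motion through its stationary points. The source of both geometries and energies is OrbMol v2 (a neural network potential). On the benzene side, C6 stands between C2 and C8. Next to the axis, C2 bears a fluorine, C8 bears a hydrogen, C1 bears a nitrogen substituent and N3 is bare. Going through the plane brings C1 past C8 and N3 past C2.

The drawing leaves several matters open. How far do the two rings stand from one plane at each point? Does the link between them respond to the motion? Which atoms meet on each side of the passage? What does the passage cost, and how do its two ends compare?

The potential was fitted to ωB97M-V with def2-TZVPD. The shapes come first. The twist about C5-C6 reads 18° at the transition state, against about 45° in the first minimum and about 40° in the second minimum. The torsion angle C1-C5-C6-C2 is 162° in the transition structure, and C5-C6 is 1.47 Å at all three points. At the saddle point the angle N3-C5-C6 comes to 121°; it is 121° in the first minimum and 122° in the second minimum. Where C1 passes C8, the nearest approach is H4···H8 at 2.09 Å, and where N3 passes C2, the nearest approach is N3···F7 at 2.69 Å.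

The energies complete the picture. Energies are gas-phase electronic energy, measured from the starting form, if nothing else is said. The passage from the first minimum takes a climb of 3.0 kcal/mol in electronic energy to the saddle point and 4.4 kcal/mol as the free energy of activation at 298 K (low modes after Grimme). One initial conformer lies behind the barrier. End minus start comes to 0.7 kcal/mol in electronic energy, and the two count as level, and the free energy of the step at 298 K comes to 0.8 kcal/mol. The passage with C1 facing C2 was not computed.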